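Problem: for the addition `C[CH:4]=[CH2:3].N=[C:5]=[NH:9]>>[H]/N=[C:5]1/[NH:9][CH:4](C)[CH2:3]1`, how high is the barrier, and how long are the two forming bonds C3-C5 and C4-N9 at the transition state? The convention of the answer stands in the next sentences. The energies are electronic energies at B3LYP-D3/TZVP in the gas phase, each side as the set optimised it, each molecule on its own: the energies and the saddle point come from the RGD1 data set, which assigned the saddle point to this reaction with a trained classifier and reports no path followed from it at a DFT level. Ours are the bond orders (Wiberg, IAO basis) and the IAO charges, at B3LYP-D3(BJ)/def2-SVP on the set's geometries.

Solution. Read the structures side by side. In the reactants C3 and C4 share the double bond of `[CH2:3]=[CH:4]C`, and C4 bears the methyl group. In `N=[C:5]=[NH:9]` the carbon C5 sits between two nitrogen atoms, one of them N9. In the product `[H]/N=[C:5]1\[CH2:3][CH:4](C)[NH:9]1` the four atoms C3, C4, N9 and C5 make up a ring, and the other nitrogen stays outside it, doubly bonded to C5. Two new bonds are needed: C3-C5 forms and C4-N9 forms. The reacting atoms therefore make a ring of four at the transition state.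

How uneven are the two bonds there? The forecaster reasoned that C5 is the electron-poor site and that the alkene would attack it with C3. It reasoned that positive character would then gather on C4, where the methyl group should steady it. The nitrogen was expected to close on C4 late, so C4-N9 should be the longer of the two distances. The calculation gives 1.79 Å for C3-C5 and 2.34 Å for C4-N9 at the transition state. On the carbon-carbon distance: the forecast of 2.08 Å for C3-C5 came out 0.29 Å too long. On the carbon-nitrogen distance: the forecast of 2.55 Å for C4-N9 came out 0.21 Å too long. On how far each has come: C3-C5 stands at 60% of its change in bond order, and C4-N9 stands at 23% of its change in bond order.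

How high is the barrier? The forecaster argued that the cumulene is a weak electrophile and that the alkene has only one methyl group to help it. It reasoned that bending the one partner and twisting the other should cost energy, and that separated charge would find poor support in the given medium. The calculation gives a barrier of 41.3 kcal/mol above the separate reactants. On this height: the blind forecast of 38.0 kcal/mol for the barrier came out 3.3 kcal/mol too low. For the whole step the calculation gives a reaction energy of -11.2 kcal/mol. The way back has a 52.5 kcal/mol reverse barrier above the product.

Answer: a barrier of 41.3 kcal/mol above the separate reactants at B3LYP-D3/TZVP; C3-C5 at 1.79 Å and C4-N9 at 2.34 Å at the transition state.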